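How do I think through this step, `COc1ccc(C[C@@H](O)/C=C/[CH:2]=[CH:4]/C(=O)N2CCN(C)CC2)cc1OC.o1[cH:8][cH:3][cH:7][cH:5]1>>COc1ccc(C[C@@H](O)/C=C/[C@H:2]2[C@H:4](C(=O)N3CCN(C)CC3)[C@H:5]3O[C@@H:8]2[CH:3]=[CH:7]3)cc1OC`?

Begin with the groups around the labelled atoms. In the substrate, C2 and C4 are joined by a double bond. C4 carries the carbonyl carbon of an amide. That amide nitrogen belongs to a six-membered ring with a second nitrogen, which bears a methyl group. C2 carries a further carbon-carbon double bond, and beyond it stands the carbon with the hydroxyl group, then a methylene linked to the dimethoxyphenyl ring. In the furan, C8 and C5 are the two carbons bonded to the ring oxygen, each with one hydrogen. C3 is the neighbour of C8, and C7 is the neighbour of C5.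

As drawn, the step is a Diels-Alder reaction.

Now compare the two drawn sides. C2-C8 forms, and C4-C5 forms. C2-C4 becomes a single bond. C3-C7 turns into a double bond, while C8-C3 and C7-C5 drop to single bonds. In the product the oxygen bridges C5 and C8.

That leaves some open questions. How long are the two forming bonds at the saddle point, and is one shorter than the other? Which partner gives up charge? How large is the barrier, and where does the step come out? The origin of the coordinates and energies is OrbMol v2, a neural network potential. The potential was trained to match ωB97M-V with def2-TZVPD. A small network trained on similar steps at the potential's target DFT level corrected both geometries and energies.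

Comparing the two forming bonds, C2-C8 at the saddle point, 2.03 Å, is shorter than C4-C5, 2.15 Å. Beside that stand a C2-C8 distance of 1.56 Å in the path's last minimum and a C4-C5 distance of 1.57 Å at the path's end.

Next come the bond orders. Here, bond orders (Wiberg) and charges stem from GFN2-xTB. How far has each bond changed at the saddle point? The two new bonds carry a bond order of 0.42 for C2-C8 at the transition state and a bond order of 0.36 for C4-C5. The double bond of the substrate has a bond order of 1.38 for C2-C4. Within the furan ring, the carbons show a bond order of 1.29 for C8-C3, a bond order of 1.57 for C3-C7 and a bond order of 1.30 for C7-C5.

And the charge? Of the two partners, the furan has given up electron density at the saddle point, and the substrate has taken up electron density at the saddle point.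

Now the energies: gas-phase electronic energy is meant, counted from the isolated molecules. How high is the climb? The step demands an activation barrier of 20.4 kcal/mol. The step closes with a -9.4 kcal/mol reaction energy, between the separated, relaxed molecules of both sides. The path began from a single initial conformer. The carbonyl group on the alkene lies under the diene (endo), and the other approach is not told here.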